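Begin with the rings. A fluorinated benzene ring hangs by a methylene link from a piperidine, the nitrogen of that piperidine reaches through another methylene link to a cyclohexane, and the neighbouring ring carbon of the cyclohexane carries a urea. The far nitrogen of the urea sits on a benzene ring, and that benzene ring is bonded directly to a tetrazole. Here is the whole molecule: `O=C(N[C@@H]1CCCC[C@H]1CN1CCC[C@@H](Cc2ccc(F)cc2)C1)[NH:8][c:7]1ccc[cH:1][c:2]1-[c:3]1[n:5]nn[n:6]1[CH3:4]`.

Put your eye on the far end, on the bond C3-C2, which joins the tetrazole carbon C3 to the benzene carbon C2. The coordinates and energies were taken from OrbMol v2, which is a neural network potential. What kind of motion are you following there? The motion is a rotation about the bond that joins two aromatic rings, by way of the flat form. And what sits on either side of that bond? Next to the axis, N6 bears a methyl group, N5 is bare, C7 bears a nitrogen substituent and C1 bears a hydrogen. Note the named hydrogens as well: H4 belongs to the methyl group, H8 to the urea nitrogen and H1 to C1.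

The drawing leaves several things open, and you can put them as questions. How far do the rings stand out of a common plane as the path goes on? The twist about C3-C2 is about 40° before the turn, 0° at the saddle point and about 40° after the turn. Which edge of the tetrazole goes past which edge of the benzene ring? At the transition state N6 faces C1 and N5 faces C7. At the saddle point the torsion N6-C3-C2-C7 comes to 179°. What meets at the methyl edge? At the transition state, where N6 meets C1, H4···H1 is down to 2.12 Å. And across the ring pair? On the edge where N5 faces C7, the closest contact at the transition state is N5···H8 at 1.81 Å. Does the frame give way anywhere? The angle N6-C3-C2 reads 129° at the saddle, against 126° before the turn and 126° after the turn. And the axis itself? C3-C2 keeps the value 1.47 Å from start to end.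

The potential was fitted to ωB97M-V in def2-TZVPD. Now turn to the energies of the points along the path. Counting starts at the starting form, with gas-phase electronic energy. Passing the saddle point takes a barrier of 1.9 kcal/mol. The barrier belongs to a single initial conformer. What about the ends of the path? The end minus the start is 0.1 kcal/mol, too little to call one the lower. The passage with N6 facing C7 was not computed.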